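`[N-:2]=[N+:3]=[O:4].CC(C)N1C(=O)[CH:6]=[CH:8]C1=O`

Which bonds have to be made, and which have to lose order, between N2, N3, O4, C6 and C8 in `[N-:2]=[N+:3]=[O:4].CC(C)N1C(=O)[CH:6]=[CH:8]C1=O>>CC(C)N1C(=O)[C@@H:6]2[O:4][N:3]=[N:2][C@@H:8]2C1=O`?

As drawn, from left to right, this step is a 1,3-dipolar cycloaddition of nitrous oxide to an alkene.

Two bonds form, O4-C6 and N2-C8, and no bond breaks outright. O4-N3 drops to a single bond, and C6-C8 drops to a single bond.

What does the three-atom partner bring to these bonds? It is a chain with N3 in the middle and with N2 and O4 at its ends. As drawn, N3 holds a double bond to each end. N3 carries a formal positive charge, N2 a formal negative charge, and O4 no charge. Each end has N3 as its one neighbour.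

What does the other molecule bring? It is a maleimide, with a five-membered imide ring made of one nitrogen, two carbonyl carbons and two further carbons. Those two further carbons are C6 and C8, joined by the double bond of the ring. Each of them bears one hydrogen and one carbonyl carbon. Both carbonyl carbons are bound to the ring nitrogen, and that nitrogen carries an isopropyl group.

What shape do the reacting atoms take on the way? At the saddle point, N2, N3, O4, C6 and C8 form a ring of five atoms.

What is new in the product? A second five-membered ring now shares the C6-C8 bond with the imide ring. C6 bears O4, C8 bears N2, and no formal charge remains.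

Gas phase, electronic energies, barriers from the separated molecules; the geometries come from B3LYP-D3(BJ)/def2-SVP.

From B3LYP/def2-SVP to B3LYP-D3(BJ)/def2-SVP this step's barrier goes from 29.5 kcal/mol to 24.3 kcal/mol: by -5.2 kcal/mol.

Its class, 75 steps computed alike, has a median of -5.7 kcal/mol for that change, with eight of ten from -6.5 kcal/mol to -4.7 kcal/mol: this step lies inside that span.

In eight of ten or more of these steps the class's median, added to the barrier at B3LYP/def2-SVP, gave the barrier at B3LYP-D3(BJ)/def2-SVP to within 1.0 kcal/mol: on a next step of the class computed alike allow for that much.

For this step the sum is 23.8 kcal/mol and the barrier at B3LYP-D3(BJ)/def2-SVP 24.3 kcal/mol: 0.5 kcal/mol apart, within the allowance; without the median added the miss is 5.2 kcal/mol; this step is one of the 75 steps counted.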